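Let us take the first structure just as it is drawn: `C=CCC(N)=O`, and with labels on the atoms that matter, `C=[CH:4][CH2:3][C:8](=[O:9])[NH2:2]`. Go from left to right with me. A terminal methylene carbon is doubly bonded to C4, and these two carbons make up a vinyl group. C4 is singly bonded to the methylene carbon C3. C3 is bonded to C8, the carbon of an amide group, and C8 carries O9 by a double bond and the amino nitrogen N2 by a single bond. What does the opening step change in this molecule? In step 1 C4-O9 forms and C4-C3 breaks. You can picture what this asks of the vinyl group: in the reactant C4 has C3 as its neighbour, in the product it has O9. Which atoms take part? C4, C3, C8 and O9, and at the saddle point the reacting atoms form a ring of four atoms.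

How do the two changing bonds look in that one picture? You need a convention for any such number: by bond order is meant the Wiberg bond order in the IAO basis, by charge the IAO charge, at B3LYP-D3(BJ)/def2-SVP on the data set's geometries. The saddle point shows lengths of 2.01 Å for C4-C3 and 1.70 Å for C4-O9 at the saddle point of step 1. For the bond that breaks and the bond that forms the calculation finds a C4-C3 bond order of 0.51 and a C4-O9 bond order of 0.58. And the other two sides of the ring, those that meet at the amide carbon? There you find a C8-O9 bond order of 1.32 and a C8-C3 bond order of 1.20.

What molecule does this give? It gives `C=COC(=C)N`, with labels `C=[CH:4][O:9][C:8](=[CH2:3])[NH2:2]`. Read off what is different. O9 stands between C4 and C8 as the oxygen of an ether. C8-O9 drops to a single bond. C8-C3 rises to a double bond, and C3 is a terminal methylene end. In this product C4 and C3 are no longer bonded. N2 sits on C8 as an amino group, and the vinyl group on C4 is drawn with its double bond in place. No ring has opened or closed in the drawn molecules: both sides are open chains.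

Before you carry any label into the next step, a word on bookkeeping. One atom, one label, from the first structure to the last: that is our bookkeeping. Among like atoms of a molecule the calculations do not say which one carries a label on.

Now the second step, which has the molecule just drawn as its reactant. In step 2 N2-C4 forms and C4-O9 and C8-N2 break. Set the pictures side by side. In the reactant C4 is bonded to O9, and N2 is bonded to C8. In the products C4 is bonded to N2, and neither C4 and O9 nor C8 and N2 are bonded. Which atoms take part this time? N2, C4, O9 and C8, and at the saddle point of this step the reacting atoms form a ring of four atoms. What does that picture show? It shows lengths of 1.77 Å for N2-C4 and 1.77 Å for C4-O9 and 1.47 Å for C8-N2 at the saddle point of step 2. For the bonds that form or break the optimised structure has an N2-C4 bond order of 0.59, a C4-O9 bond order of 0.52 and a C8-N2 bond order of 0.92. The remaining side of the ring has a C8-O9 bond order of 1.21.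

What stands on the last side? Two molecules, `C=C=O` and `C=CN`, with labels `[O:9]=[C:8]=[CH2:3]` and `C=[CH:4][NH2:2]`. In one of them C3, C8 and O9 stand in a row, and C8 is doubly bonded to each neighbour. C8-O9 rises to a double bond. The other is the vinyl group with N2 on C4 as an amino group. One molecule has become two. From the first structure to the last, by the labels: N2-C4 is there at the end and was not at the start; C4-C3 and C8-N2 were there at the start and are not at the end; C4-O9 forms and breaks again on the way. What stays open at this point? Are there other chains of steps between this starting molecule and these two products, and what do their profiles look like?

How does the profile of this chain look as a whole? A barrier counts from the side before its step, each molecule optimised on its own; all energies are electronic energies, without zero-point or thermal corrections, at B3LYP-D3/TZVP in the gas phase. Energies: the RGD1 data set's own, at B3LYP-D3/TZVP; bond orders and charges: ours, at B3LYP-D3(BJ)/def2-SVP on its geometries; the set tied each saddle point to its reaction by a trained classifier and reports no path followed from any of them at a DFT level. The data set lists step 1 in the opposite direction: there the side told here as the reactant is listed as the product, and the barrier told here is counted from the data set's own energies of the saddle point and of that side. No number here says that a molecule would take this road. Each step stands in the data set as an entry of its own, and we have laid them end to end: one entry's product is the next entry's reactant, and its energies in the two entries agree within 0.05 kcal/mol. Step by step, in kcal/mol from the starting molecule, a minus sign for below: barrier 84.5, saddle point 84.5, product 32.0; barrier 56.6, saddle point 88.6, products 37.7. Two measures stand side by side here: the largest barrier is step 1's, 84.5 kcal/mol; the largest rise, 88.6 kcal/mol, runs from the starting molecule to step 2's saddle point: judged by electronic energy, no step of this chain is called the slowest. As for the last side, this chain ends 37.7 kcal/mol above the starting molecule. For the second step you have it term by term: the product of step 1 lies 32.0 kcal/mol above the starting molecule; step 2's barrier is 56.6 kcal/mol; so its saddle point lies 88.6 kcal/mol above the starting molecule. Look for the top of the profile: the saddle point of step 2, 88.6 kcal/mol above the starting molecule, is the highest point of this chain. Now to the rise: the largest rise of this chain, 88.6 kcal/mol, runs from the starting molecule to the saddle point of step 2. And standing at the product of the first step, you look in both directions: from the product of step 1 it is 52.5 kcal/mol back over step 1's saddle point and 56.6 kcal/mol on over step 2's: the way back is the lower one.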